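On seeing the two structures, the forecaster thought of a small ring that should open readily. The reactant is `O=[C:6]1[C:9](O)(O)[C@H:4]1O` and the product is `O=[CH:6][C:4](O)=[C:9](O)O`. Read off the drawings, the reactant is a three-membered ring of C6, C9 and C4. C6 carries the carbonyl oxygen, C9 carries two hydroxyl groups, and C4 carries one hydroxyl group and H4. In the product the ring is gone. C9-C6 breaks, C4-H4 breaks, C6-H4 forms, and C9-C4 rises to a double bond. The four reacting atoms H4, C4, C9 and C6 make up a four-membered ring at the saddle point.

The forecaster reasoned that opening the ring and gaining an aldehyde next to a double bond would release a great deal of energy. It reasoned that the two hydroxyl groups on C9 would feed electrons toward that carbon as the ring bond stretched, while the carbonyl oxygen on C6 would take up the electron pair. The forecaster pictured H4 going over to C6 with hydride character. It thought that the ring bond would have to stretch before the hydrogen could shift, and that the hydrogen would be only partly handed over at the saddle point. With such a driving force, the forecaster expected an early transition state. The old bond to hydrogen should then be stretched only slightly, and the new contact to C6 should still be long. On the height of the barrier, the forecaster argued that bending a three-membered ring and bridging two carbons with a hydrogen would cost something, but that the donor groups and the release from ring opening should keep the cost moderate.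

Now to the saddle point itself. The calculation gives lengths of 1.25 Å for C6-H4 and 1.58 Å for C4-H4 and 1.68 Å for C9-C6 at the transition state. For the hydrogen between its two carbons, C6-H4 at the transition state, 1.25 Å, is shorter than C4-H4, 1.58 Å. The bond orders need a word on what they are: the charges are IAO charges and the bond orders are of Wiberg's kind, in the IAO basis, at B3LYP-D3(BJ)/def2-SVP on the data set's geometries. The calculation gives a bond order of 0.52 for C6-H4 at the transition state and a bond order of 0.27 for C4-H4. For the two ring bonds among the changing ones it gives a bond order of 0.65 for C9-C6 and a bond order of 1.03 for C9-C4. On how far each changing bond has come: C6-H4 has made 57% of its change in bond order, C4-H4 has made 70% of its change in bond order, and C9-C6 has made 29% of its change in bond order. Set against the ring bond, C4-H4 is further along than C9-C6 at the transition state, and C6-H4 is further along than C9-C6 at the transition state. By these bond orders, the forecaster's guess that the ring bond would stretch ahead of the hydrogen shift does not hold. Over the whole set, on average the three forming and breaking bonds stand at 52% of their change in bond order at the transition state.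

What remains is the energy, and for that a convention is needed: the level is B3LYP-D3/TZVP in the gas phase and the energies are given in electronic energy, unless something else is named; a barrier is counted from the reactant as the data set optimised it on its own. The energies are the RGD1 data set's own, at B3LYP-D3/TZVP; the set assigned the saddle point to this reaction with a trained classifier and reports no path followed from it at a DFT level; bond orders and charges are ours, at B3LYP-D3(BJ)/def2-SVP on the data set's geometries. For the forward step the calculation gives a 50.7 kcal/mol barrier in electronic energy at B3LYP-D3/TZVP in the gas phase (above the reactant as the data set optimised it on its own). Between the two sides it gives a reaction energy of -33.6 kcal/mol in electronic energy at B3LYP-D3/TZVP in the gas phase (between the molecules of the two sides, each as the data set optimised it on its own). For the way back it gives an 84.3 kcal/mol reverse barrier in electronic energy at B3LYP-D3/TZVP in the gas phase (above the product as the data set optimised it on its own).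

The verdicts come item by item. On the new bond to hydrogen: the blind forecast of 1.45 Å for C6-H4 at the transition state came out 0.20 Å too long. On the old bond to hydrogen: the forecast of 1.30 Å for C4-H4 came out 0.28 Å too short. On where the saddle point lies: the blind forecast that the transition state would be early does not hold: the transition state is central. On the height of the barrier: the blind forecast of 30.0 kcal/mol for the barrier in electronic energy at B3LYP-D3/TZVP in the gas phase (above the reactant as the data set optimised it on its own) came out 20.7 kcal/mol too low.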